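`C/[CH:2]=[CH:9]/[CH:1]=[CH2:5].C=C[CH:4]=[O:8]>>C=C[C@@H:4]1[CH2:5][CH:1]=[CH:9][C@H:2](C)[O:8]1`

`CC(=O)O/[CH:2]=[CH:9]/[CH:1]=[CH2:5].C=C[CH:4]=[O:8]>>C=C[C@H:4]1[CH2:5][CH:1]=[CH:9][C@@H:2](OC(C)=O)[O:8]1`

Each of the two reactions drawn here, read from left to right, is a hetero-Diels-Alder reaction of a diene with a heterodienophile.

What stays the same in both reactions is the aldehyde partner, `C=C[CH:4]=[O:8]`: C4 is double-bonded to O8 and carries a vinyl group, which stays untouched. The four-carbon diene chain is also common to both, with double bonds at C2-C9 and C1-C5, joined through C1-C9, and C5 is a bare methylene end. In the methyl member and in the acetoxy member alike, two new bonds form: C5-C4 and C2-O8. C4-O8 drops to a single bond. C5-C1 and C9-C2 each drop to a single bond, and C1-C9 rises to a double bond. The one group that is changed sits directly on C2, an atom that takes on a new bond: the methyl member has a methyl group there, and the acetoxy member has an acetoxy group, attached through its single-bonded oxygen. Each product is a six-membered ring of five carbons and one oxygen, running O8, C2, C9, C1, C5, C4, with its double bond at C1-C9. The vinyl group is on C4, next to O8. C2, on the other side of O8, keeps the varied group, so in the acetoxy member's product that carbon bears two oxygens.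

No lower barrier is named where the two lie within 1.0 kcal/mol; the zero of both barriers is the separated molecules; the numbers compared are electronic energies in the gas phase; no structure is optimised anew for either level: the geometries are those of B3LYP-D3(BJ)/def2-SVP.

The methyl member's barrier stands at 24.4 kcal/mol and the acetoxy member's at 22.6 kcal/mol at M06-2X/def2-TZVP; between the two lies a gap of 1.8 kcal/mol, the acetoxy member being the lower.

At ωB97M-V/def2-TZVP, the methyl member has a barrier of 24.6 kcal/mol and the acetoxy member one of 22.6 kcal/mol; between the two lies a gap of 2.0 kcal/mol, the acetoxy member being the lower.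

Set against M06-2X/def2-TZVP, ωB97M-V/def2-TZVP moves the methyl member's barrier by +0.2 kcal/mol and the acetoxy member's by 0.0 kcal/mol; the gap, the acetoxy member's barrier less the methyl member's, goes from -1.8 kcal/mol to -2.0 kcal/mol: a move of 0.2 kcal/mol.

Across 527 counted pairs of 530 reactions in this class, barriers move by 0.5 kcal/mol in the median, gaps by 0.2 kcal/mol, each taken without its sign; in eight of ten pairs the gap moves by 0.4 kcal/mol at most; counted over the 379 pairs whose gap is called at M06-2X/def2-TZVP: the same order at ωB97M-V/def2-TZVP in 361, the other order in none, too close to call in 18; this pair is among those counted.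

Where a further pair of the class comes in, carry the gap over from M06-2X/def2-TZVP to ωB97M-V/def2-TZVP unchanged and allow 0.4 kcal/mol, which covers eight cases of ten; the barriers themselves move at least twice as far: 0.5 kcal/mol in the median against 0.2 kcal/mol; the 0.4 kcal/mol comes from the spread of the gaps' moves and says nothing of the error of either level.

With 0.2 kcal/mol, the move of this pair's gap lies within the allowance of 0.4 kcal/mol; the pair's order holds: the acetoxy member has the lower barrier at M06-2X/def2-TZVP and at ωB97M-V/def2-TZVP.

How often such an estimate holds was counted on some computed cases of the class; for further cases it may hold less often.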